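`CC(C)(C)[C:4]1=[CH:5][CH2:8][S:9](=O)(=O)[CH2:1][CH:7]=[CH:2]1>>CC(C)(C)/[C:4]([CH:5]=[CH2:8])=[CH:2]/[CH:7]=[CH2:1].O=[S:9]=O`

`N#C[C:4]1=[CH:5][CH2:8][S:9](=O)(=O)[CH2:1][CH:7]=[CH:2]1>>N#C/[C:4]([CH:5]=[CH2:8])=[CH:2]/[CH:7]=[CH2:1].O=[S:9]=O`

The two reactions shown share their class: either one, taken from left to right as drawn, is a cheletropic loss of sulfur dioxide from a 2,7-dihydrothiepine 1,1-dioxide to a hexa-1,3,5-triene whose middle double bond is cis along the chain.

The single change between the two structures is the group on C4: the tert-butyl member carries a tert-butyl group there, the cyano member a cyano group. The left-hand side of each reaction holds one molecule, a ring of seven atoms, six carbons and one sulfur, with two oxygens on the sulfur. The right-hand side holds two molecules: an open-chain triene bearing the group, and sulfur dioxide. The bond changes are the same in both members. C8-S9 breaks and C1-S9 breaks, and these are the two bonds that S9 has to carbon. C8-C5, C4-C2 and C7-C1 each rise to a double bond. C5-C4 and C2-C7 each drop to a single bond. The group therefore sits directly on an atom whose bonds change. On the left-hand side, C4 is a ring carbon double-bonded to C5. On the right-hand side, C4 is a carbon of the middle double bond of the chain, C4-C2. From the two breaking bonds the group stands apart: C5 lies between C4 and C8, and C2 and C7 lie between C4 and C1.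

Either member's reaction energy is a difference between the separate, relaxed molecules of the two sides: right-hand side less left-hand side; neither the kind of energy nor the level changes: each number is an electronic reaction energy at B3LYP-D3(BJ)/def2-SVP; lower means more negative or less positive, and a lower member is named only where the two differ by more than 1.0 kcal/mol; the four numbers rest on the structures optimised in the gas phase.

The reaction energies in the gas phase are 16.5 kcal/mol (the tert-butyl member) and 8.8 kcal/mol (the cyano member); the cyano member's reaction energy is the lower of the two, by 7.7 kcal/mol.

The tert-butyl member has a reaction energy of 18.3 kcal/mol in a conductor-like polarizable continuum model of toluene, the cyano member one of 10.4 kcal/mol; the two differ by 7.9 kcal/mol, with the cyano member the lower.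

The cyano member's reaction energy less the tert-butyl member's equals the energy of an exchange on paper, in which the cyano member's reaction runs forwards and the tert-butyl member's backwards.

The shifts from the gas phase to the conductor-like model of toluene are +1.8 kcal/mol (the tert-butyl member) and +1.6 kcal/mol (the cyano member); the difference between the two changes by 0.2 kcal/mol, from -7.7 kcal/mol to -7.9 kcal/mol.

Within the class (128 counted pairs from 92 reactions), the median shift of a reaction energy is 1.6 kcal/mol in size, the median change of a difference 0.2 kcal/mol; eight in ten differences change by 0.4 kcal/mol or less; ranking is possible in the gas phase for 82 pairs: in the conductor-like model of toluene the ranking comes out the same in 75, opposite in none, too close to call in 7; that count includes this pair.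

If the pair is a new one of this class, take the difference as it stands in the gas phase and use that value in the conductor-like model of toluene: eight pairs out of ten stay within 0.4 kcal/mol; the lower member stays the lower in 75 of 82 pairs that can be ranked; the 0.2 kcal/mol of a difference compares with 1.6 kcal/mol for a reaction energy on its own: at least double; agreement between the two settings is counted; the accuracy of the continuum model is a separate matter.

In this pair the difference changes by 0.2 kcal/mol, within the rule's 0.4 kcal/mol; in the gas phase as in the conductor-like model of toluene, the lower reaction energy belongs to the cyano member.

How often such an estimate holds was counted on some computed cases of the class; for further cases it may hold less often.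

On the same geometries the more reliable ωB97M-V/def2-TZVP gives gas-phase reaction energies of +23.9 kcal/mol for the tert-butyl member and +17.0 kcal/mol for the cyano member.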